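`F[C:5]([CH:1]=[CH2:2])=[CH2:3].O=C1C=CC(=O)[CH:7]=[C:6]1Br>>O=C1C=CC(=O)[C@H:7]2[CH2:3][C:5](F)=[CH:1][CH2:2][C@@:6]12Br`

`Cl[C:5]([CH:1]=[CH2:2])=[CH2:3].O=C1C=CC(=O)[CH:7]=[C:6]1Br>>O=C1C=CC(=O)[C@H:7]2[CH2:3][C:5](Cl)=[CH:1][CH2:2][C@@:6]12Br`

As drawn, from left to right, either reaction is a Diels-Alder reaction.

The single change between the two structures is the halogen on C5: the fluoro member carries fluorine there, the chloro member chlorine. Each diene is a butadiene, a chain of C2, C1, C5 and C3 with methylene ends at C2 and C3, and C5 is one of its two inner carbons. The partner of both dienes is the same bromoquinone, a six-membered ring with two carbonyl groups, in which a ring double bond joins C6, bearing bromine, to C7, bearing hydrogen. In both members two new bonds form, C2-C6 and C3-C7, and no bond breaks. C2-C1 drops to a single bond, C5-C3 drops to a single bond, and C6-C7 drops to a single bond, while C1-C5 rises to a double bond. The varied group thus stands on a carbon that takes neither new bond, directly attached to C3, which takes one. Each product is a bicyclic adduct: a new six-membered ring of C1, C2, C6, C7, C3 and C5 is fused to the quinone ring through C6 and C7. Bromine remains on C6, now a ring-fusion carbon, and the halogen remains on C5, a carbon of the new ring's double bond.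

No lower barrier is named where the two lie within 1.0 kcal/mol; the kind of energy and the medium stay the same throughout: electronic energy, in the gas phase; the zero of both barriers is the separated molecules; one set of geometries, from B3LYP-D3(BJ)/def2-SVP, serves both levels.

At B3LYP-D3(BJ)/def2-SVP, the fluoro member has a barrier of 8.8 kcal/mol and the chloro member one of 7.3 kcal/mol: the chloro member has the lower barrier, by 1.5 kcal/mol.

At B3LYP-D3(BJ)/def2-TZVP the barrier is 12.9 kcal/mol for the fluoro member and 11.6 kcal/mol for the chloro member; the chloro member's is the lower by 1.3 kcal/mol.

With the change of level the fluoro member's barrier moves by +4.1 kcal/mol and the chloro member's by +4.3 kcal/mol; the chloro member's barrier less the fluoro member's makes a gap of -1.5 kcal/mol before the change and of -1.3 kcal/mol after, a move of 0.2 kcal/mol.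

Across 3,505 counted pairs of 3,749 reactions in this class, 4.1 kcal/mol is the median size of a barrier's move and 0.3 kcal/mol that of a gap's; eight of ten gaps move by 0.7 kcal/mol or less; of the 2,051 pairs whose gap is called at B3LYP-D3(BJ)/def2-SVP, the order at B3LYP-D3(BJ)/def2-TZVP is the same in 1,809, the reverse in 2 and too close to call in 240; this pair is among those counted.

When a further pair of the class is taken up, the gap at B3LYP-D3(BJ)/def2-SVP carries over to B3LYP-D3(BJ)/def2-TZVP as it is, within 0.7 kcal/mol in eight cases of ten; against a gap's 0.3 kcal/mol, a barrier's own median move is 4.1 kcal/mol: twice as much or more; how true either level is lies outside these numbers.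

For this pair the gap's move is 0.2 kcal/mol: within the 0.7 kcal/mol that covers eight cases of ten; the order of the two holds, with the chloro member the lower at B3LYP-D3(BJ)/def2-SVP as at B3LYP-D3(BJ)/def2-TZVP.

How often such an estimate holds was counted on some computed cases of the class; for further cases it may hold less often.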